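How high is the barrier for this pair of molecules, and how far does the number depend on the level of theory?

Start with the drawing: `O=C1CC[N+:7](=[CH2:6])[N-:8]1.C/[N:2]=[CH:3]/CC(F)(F)F>>C[N:2]1[N:8]2C(=O)CC[N:7]2[CH2:6][C@H:3]1CC(F)(F)F`. On the left partner, C6 is a bare methylene end, doubly bound to N7, and N7 carries the formal plus charge. N8 carries the formal minus charge and sits directly beside the carbonyl carbon. Both nitrogens belong to a five-membered ring, completed by two methylene groups and that carbonyl carbon. On the right partner, N2 carries a methyl group. C3 carries one hydrogen and a methylene group that leads on to a trifluoromethyl group.

Two bonds form, C6-C3 and N8-N2. C6-N7 drops to a single bond. C3-N2 drops to a single bond. A new ring closes through C3, N2, N8, N7 and C6.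

As drawn, from left to right, this step is a 1,3-dipolar cycloaddition of an azomethine imine to an imine. This way round is one of two ways in which these two partners could add; calculation alone does not settle which way such partners take in an experiment.

The saddle point and the minima on both sides were optimised at B3LYP-D3(BJ)/def2-SVP, and every other level here is a single point on those geometries. The transition state is endo, with the methyl group on N2 pointing to the side of N7, the dipole's middle atom. Three questions are open. How high is the barrier at each level? What does each level give for the reaction energy? And how far does each single point lie from the geometry's own level?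

Unless something else is named, an energy here is an electronic energy at B3LYP-D3(BJ)/def2-SVP in the gas phase and a barrier is counted from the separated molecules. For the barrier, the optimisation level itself gives a barrier of 17.0 kcal/mol in electronic energy above the separated molecules at B3LYP-D3(BJ)/def2-SVP in the gas phase. One single point gives a barrier of 24.9 kcal/mol in electronic energy above the separated molecules at M06-2X/def2-TZVP//B3LYP-D3(BJ)/def2-SVP in the gas phase. The second single point comes to a barrier of 20.0 kcal/mol in electronic energy above the separated molecules at PBE0-D3(BJ)/def2-TZVP//B3LYP-D3(BJ)/def2-SVP in the gas phase. The third yields a barrier of 23.5 kcal/mol in electronic energy above the separated molecules at ωB97M-V/def2-TZVP//B3LYP-D3(BJ)/def2-SVP in the gas phase.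

Now the whole step, from the two separate molecules to the product `CN1[C@H](CC(F)(F)F)CN2CCC(=O)N21`. The optimisation level gives a -16.7 kcal/mol reaction energy in electronic energy between the separate, relaxed molecules of the two sides at B3LYP-D3(BJ)/def2-SVP in the gas phase. The first single point gives a -16.0 kcal/mol reaction energy in electronic energy between the separate, relaxed molecules of the two sides at M06-2X/def2-TZVP//B3LYP-D3(BJ)/def2-SVP in the gas phase. From the second comes a -17.7 kcal/mol reaction energy in electronic energy between the separate, relaxed molecules of the two sides at PBE0-D3(BJ)/def2-TZVP//B3LYP-D3(BJ)/def2-SVP in the gas phase. The third gives a -19.5 kcal/mol reaction energy in electronic energy between the separate, relaxed molecules of the two sides at ωB97M-V/def2-TZVP//B3LYP-D3(BJ)/def2-SVP in the gas phase.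

That leaves the barrier shifts, taken in the same order of levels. Going from B3LYP-D3(BJ)/def2-SVP to M06-2X/def2-TZVP//B3LYP-D3(BJ)/def2-SVP, in electronic energy in the gas phase, raises the barrier, counted from the separated molecules, by 7.9 kcal/mol. Next, going from B3LYP-D3(BJ)/def2-SVP to PBE0-D3(BJ)/def2-TZVP//B3LYP-D3(BJ)/def2-SVP, in electronic energy in the gas phase, raises the barrier, counted from the separated molecules, by 3.0 kcal/mol. Finally, going from B3LYP-D3(BJ)/def2-SVP to ωB97M-V/def2-TZVP//B3LYP-D3(BJ)/def2-SVP, in electronic energy in the gas phase, raises the barrier, counted from the separated molecules, by 6.5 kcal/mol.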